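The opening thought on seeing the structures goes to the carbon that bears four different groups: `CC(C)[C@:8](c1ccoc1)([C:4](=[O:7])[O-:5])[N+:1]([O-])=[O:3]>>CC(C)/[C:8](c1ccoc1)=[N+:1](/[O-])[O-:3].[C:4](=[O:7])=[O:5]`.

The step drawn here, read from left to right, is a loss of carbon dioxide from a nitroacetate anion.

What do the drawn structures contain? C8 carries an isopropyl group, a furan ring, the carboxylate carbon C4 and the nitro nitrogen N1. C4 holds O7 and the negatively charged O5. N1 bears a positive charge and holds O3 through a double bond, along with a second oxygen that has a negative charge. On the right, C8 is double-bonded to N1, O3 has a negative charge, and C4 has departed with O5 and O7 as carbon dioxide. C4-C8 is the one bond drawn as breaking, and no bond is drawn as forming. O5-C4 rises to a double bond, C8-N1 rises to a double bond, and N1-O3 drops to a single bond.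

Where should the electron pair go? The forecaster reasoned that the pair left on C8 would be taken up by the nitro group as C4-C8 lengthened. The forecaster thought that the charge would spread onto N1 and O3. The furan ring should help further through conjugation with the new carbon-nitrogen double bond.

What should the step cost? The forecaster judged that the barrier would depend mainly on the cost of stretching C4-C8 until the carboxylate had become close to linear carbon dioxide. The forecaster reasoned that the nitro group and the ring should bring that cost below the cost for simple alkyl carboxylates. The forecaster inferred a definite barrier from that reasoning.

What should the saddle point look like? The forecaster pictured the bond as stretched past its normal length yet still unsevered. The carboxylate should be partly bent toward linearity at that point. The forecaster concluded that this length would make the transition state central.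

Now the calculation, which locates the saddle point of this step with a single imaginary frequency of 309i cm-1.

How high does it stand? The level is B3LYP-D3(BJ)/def2-TZVP//B3LYP-D3(BJ)/ma-def2-SVP (with p functions on hydrogen) in a conductor-like polarizable continuum model of water, the energies are given in electronic energy and a barrier is counted from the reactant at its lowest located minimum, unless something else is named; the geometries were optimised in that medium too. The calculation gives a barrier that comes to 10.2 kcal/mol in electronic energy above the reactant at its lowest located minimum at B3LYP-D3(BJ)/def2-TZVP//B3LYP-D3(BJ)/ma-def2-SVP (with p functions on hydrogen) in a conductor-like polarizable continuum model of water. The blind forecast of 20.0 kcal/mol for the barrier in electronic energy above the reactant at its lowest located minimum at B3LYP-D3(BJ)/def2-TZVP//B3LYP-D3(BJ)/ma-def2-SVP (with p functions on hydrogen) in a conductor-like polarizable continuum model of water came out 9.8 kcal/mol too high. Across the whole step stands a 3.3 kcal/mol reaction energy in electronic energy between the separate, relaxed molecules of the two sides at B3LYP-D3(BJ)/def2-TZVP//B3LYP-D3(BJ)/ma-def2-SVP (with p functions on hydrogen) in a conductor-like polarizable continuum model of water.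

How long is the breaking bond? The reactant has a C4-C8 distance of 1.60 Å at the reactant end of the path, and the optimised saddle point has a C4-C8 distance of 2.17 Å at the transition state. The forecast of 2.15 Å for C4-C8 came out 0.02 Å too short, which counts as a hit.

What has become of the bonds around it? The bond orders are of Wiberg's kind, in the IAO basis and the charges are IAO charges, at B3LYP-D3(BJ)/ma-def2-SVP (with p functions on hydrogen). The saddle point has a bond order of 0.30 for C4-C8 at the transition state, beside a bond order of 1.73 for O5-C4 and a bond order of 1.75 for C4-O7. On the nitro side stand a bond order of 1.13 for C8-N1 and a bond order of 1.32 for N1-O3.

And the charges on the two carbons of the breaking bond? C4 carries a charge of 0.51 e on C4 at the reactant end of the path, then a charge of 0.59 e on C4 at the transition state. C8 carries a charge of 0.02 e on C8 at the reactant end of the path, then a charge of -0.06 e on C8 at the transition state.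

Where on the path does the saddle point stand? C4-C8 has made 64% of its change in bond order. The blind forecast that the transition state would be central does not hold: this is a late transition state. On the same geometries the more reliable ωB97M-V/def2-TZVP gives this step a barrier of 17.4 kcal/mol and a reaction energy of +10.2 kcal/mol.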